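In `C[C@:5]1(C2CCC2)[CH2:9][O:6][C:2]1=O>>C[C:5](C1CCC1)=[C:2]=O.[CH2:9]=[O:6]`, what number should I give when someone asks me for the barrier?

Start with the bonds. C5-C9 breaks and O6-C2 breaks. C5-C2 rises to a double bond, and C9-O6 rises to a double bond. The reactant is one molecule with a four-membered lactone ring. C5 carries the methyl group and the cyclobutyl group. Cutting the two bonds opens that ring into two molecules: C5 and C2 stay together in one, C9 and O6 in the other.

The step drawn here, read from left to right, is a [2+2] cycloreversion of a beta-lactone to a ketene and a carbonyl compound.

Your question now splits into smaller ones. From which point on the energy surface does the count start? How far does the number move when the same geometries are taken to other levels? What happens to it inside a continuum? And where does the step end up?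

Let us fix the ground first: what follows is electronic energy at ωB97M-V/def2-TZVP on geometries from B3LYP-D3(BJ)/def2-SVP in the gas phase wherever nothing else is named, with each barrier counted from the reactant at its lowest located minimum. For the saddle point of this step, the calculation arrives at a barrier of 65.2 kcal/mol in electronic energy above the reactant at its lowest located minimum at ωB97M-V/def2-TZVP//B3LYP-D3(BJ)/def2-SVP in the gas phase.

Now the starting point. The step begins from one molecule. Two minima can serve as the start: the reactant at its lowest located minimum, and the minimum reached by following the path down from the saddle point on its reactant side. The second of these carries a barrier of 65.2 kcal/mol in electronic energy above the minimum at the reactant end of the path at ωB97M-V/def2-TZVP//B3LYP-D3(BJ)/def2-SVP in the gas phase.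

Next comes the level. The geometries stay untouched while the energy is evaluated again. With the saddle point and the minima on both sides kept as optimised at B3LYP-D3(BJ)/def2-SVP, the barrier in electronic energy above the reactant at its lowest located minimum in the gas phase comes to 60.9 kcal/mol at B3LYP-D3(BJ)/def2-SVP, 59.9 kcal/mol at B3LYP-D3(BJ)/6-31G(d), 64.7 kcal/mol at M06-2X/def2-TZVP, 67.2 kcal/mol at PBE0-D3(BJ)/def2-SVP and 65.2 kcal/mol at ωB97M-V/def2-TZVP.

Each entry can also be set against the level that supplied the geometries. Taking them one at a time, set against B3LYP-D3(BJ)/def2-SVP, B3LYP-D3(BJ)/6-31G(d)//B3LYP-D3(BJ)/def2-SVP lowers the barrier, counted from the reactant at its lowest located minimum, by 1.1 kcal/mol, both in electronic energy in the gas phase. Next in line, set against B3LYP-D3(BJ)/def2-SVP, M06-2X/def2-TZVP//B3LYP-D3(BJ)/def2-SVP raises the barrier, counted from the reactant at its lowest located minimum, by 3.7 kcal/mol, both in electronic energy in the gas phase. Then, set against B3LYP-D3(BJ)/def2-SVP, PBE0-D3(BJ)/def2-SVP//B3LYP-D3(BJ)/def2-SVP raises the barrier, counted from the reactant at its lowest located minimum, by 6.2 kcal/mol, both in electronic energy in the gas phase.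

Now put a continuum around the molecule. Four such treatments are available, each applied to the same step. With the first, going from the gas phase to a conductor-like polarizable continuum model of toluene at B3LYP-D3(BJ)/def2-SVP, in electronic energy, moves the barrier, counted from the reactant at its lowest located minimum, by 0.5 kcal/mol, which counts as about the same. With the second, going from the gas phase to the SMD (solvation model based on density) continuum model of toluene at B3LYP-D3(BJ)/def2-SVP, in electronic energy, moves the barrier, counted from the reactant at its lowest located minimum, by 1.0 kcal/mol, which counts as about the same. With the third, going from the gas phase to a conductor-like polarizable continuum model of acetonitrile at B3LYP-D3(BJ)/def2-SVP, in electronic energy, moves the barrier, counted from the reactant at its lowest located minimum, by 0.8 kcal/mol, which counts as about the same. With the fourth, going from the gas phase to the SMD (solvation model based on density) continuum model of acetonitrile at B3LYP-D3(BJ)/def2-SVP, in electronic energy, raises the barrier, counted from the reactant at its lowest located minimum, by 1.5 kcal/mol.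

Last, where does the step lead? The ring is gone, and the products are the ketene `CC(=C=O)C1CCC1` and the carbonyl compound `C=O`. For this step the calculation has a reaction energy in electronic energy between the minima at the two ends of the path at ωB97M-V/def2-TZVP//B3LYP-D3(BJ)/def2-SVP in the gas phase that comes to 36.9 kcal/mol. Beside it stands a reaction energy in electronic energy between the minima at the two ends of the path at B3LYP-D3(BJ)/def2-SVP in the gas phase that comes to 33.8 kcal/mol.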